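In `C[N+:6](C)(C)[N-:8][C:4](=[O:9])[C:2]1(C=O)CC1>>C[N:6](C)C.O=C[C:2]1([N:8]=[C:4]=[O:9])CC1`, three methyl groups and a formal positive charge sit on N6, and its neighbour N8 bears a formal negative charge and the acyl carbon C4. The two formal charges stand on adjacent nitrogen atoms, and the reactant carries no net charge. C4 bears the carbonyl oxygen O9 by a double bond and is joined by single bonds to N8 and C2. C2 is a quaternary carbon of a three-membered carbocycle and also bears a formyl group. The step drawn here, read from left to right, is a Curtius-type rearrangement of an N-acyl aminimide, the carbon group passing from the acyl carbon to nitrogen as the tertiary amine leaves.

One molecule gives two. C2-C4 breaks and C2-N8 forms, which moves the ring carbon C2 from the acyl carbon to the nitrogen atom N8. N8-N6 breaks in the same step. The leaving fragment is the neutral tertiary amine `C[N:6](C)C`, in which N6 bears its three methyl groups and no formal charge. In the second product, `[O:9]=[C:4]=[N:8][C:2]1(C=O)CC1`, N8 is bonded to the ring carbon C2 and carries no formal charge, and C4-N8 rises to a double bond. C4 now bears two double bonds, to N8 and O9, and the new group on the ring is an isocyanate. B3LYP-D3(BJ)/def2-SVP for energies, geometries and harmonic frequencies alike, an ideal gas at 298.15 K and 1 atm; in this class one molecule passes through the saddle point, and barriers count from the reactant at its lowest located minimum. To reach a free energy of activation the electronic barrier is corrected for zero-point energy, for thermal enthalpy and, through minus the temperature times its change, for entropy. This step's barrier is 37.8 kcal/mol in electronic energy and 31.6 kcal/mol in free energy: a correction of -6.2 kcal/mol. The class is counted over 33 steps: their median correction is -5.8 kcal/mol, and four in five of them fall between -6.1 kcal/mol and -5.3 kcal/mol; the step told here lies under that range. Take 5.8 kcal/mol off a further step's electronic barrier to estimate its barrier in free energy; of the class's counted steps at least four in five lay within the margin, 0.5 kcal/mol. The rule's answer for this step is 32.0 kcal/mol, the calculated barrier 31.6 kcal/mol; they part by 0.4 kcal/mol: inside the margin; the margin is the greater distance from the median to an end of the range, so a step past the end nearer the median may still fall inside it.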